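`COc1ccc(-[c:3]2[n:9][s:8][c:7](=O)[o:1]2)cc1>>COc1ccc([C:3]#[N+:9][S-:8])cc1.O=[C:7]=[O:1]`

`O=[c:7]1[o:1][c:3](-c2ccccc2Cl)[n:9][s:8]1>>O=[C:7]=[O:1].Clc1ccccc1[C:3]#[N+:9][S-:8]`

As drawn, from left to right, either reaction is a loss of carbon dioxide from a 1,3,4-oxathiazol-2-one to a nitrile sulfide.

Single change between the two structures: the group on C3. The 4-methoxyphenyl member has a benzene ring there, with a methoxy group para to the ring carbon attached to C3; the 2-chlorophenyl member has a benzene ring with a chlorine ortho to that carbon. Everything else in the two drawings is identical.

Each reactant is a five-membered ring; going round, O1, C3, N9, S8, C7, then back to O1. C7 also carries a carbonyl oxygen outside the ring. For both members, two bonds break: C3-O1 and S8-C7. That takes C7, O1 and the carbonyl oxygen out of the ring as one unit. No new bond appears between atoms that were apart. N9-S8 stays in place.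

Position of the change: the varied group sits directly on C3, a reacting atom whose bond to O1 breaks, and it stays on C3. Products: carbon dioxide, made of C7, O1 and the carbonyl oxygen, with C7-O1 now a double bond; and a nitrile sulfide, a chain running from the aryl group through C3, triple-bonded to N9, to S8, with N9 formally positive and S8 formally negative.

The geometries come from B3LYP-D3(BJ)/def2-SVP for both kinds of energy, the harmonic frequencies from the same level; two barriers that lie 1.0 kcal/mol or less apart count as too close to call; both members' barriers are counted from the reactant at its lowest located minimum; the level B3LYP-D3(BJ)/def2-SVP and the gas phase hold for every barrier here; for the free energies every molecule counts as an ideal gas at 1 atm and 298.15 K.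

In electronic energy the barrier is 33.4 kcal/mol for the 4-methoxyphenyl member and 31.0 kcal/mol for the 2-chlorophenyl member, a gap of 2.4 kcal/mol with the 2-chlorophenyl member as the lower.

The barriers in free energy are 30.1 kcal/mol for the 4-methoxyphenyl member and 27.5 kcal/mol for the 2-chlorophenyl member; the 2-chlorophenyl member's is the lower by 2.6 kcal/mol.

Going from electronic energy to free energy, the barrier of the 4-methoxyphenyl member moves by -3.3 kcal/mol, that of the 2-chlorophenyl member by -3.5 kcal/mol: the gap (the 2-chlorophenyl member's barrier less the 4-methoxyphenyl member's) goes from -2.4 kcal/mol to -2.6 kcal/mol and so moves by 0.2 kcal/mol.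

Among 189 counted pairs that 157 reactions of the class form, by size, the median move is 3.3 kcal/mol for a barrier and 0.2 kcal/mol for a gap, and eight gaps of ten move by 0.5 kcal/mol or less; the order that is called in electronic energy, in 73 pairs, stands in free energy in 64, is turned round in none and is too close to call in 9; this pair is one of those counted.

For a further pair of this class, the gap in electronic energy stands for the gap in free energy, give or take 0.5 kcal/mol in eight cases of ten; against a gap's 0.2 kcal/mol, a barrier's own median move is 3.3 kcal/mol: twice as much or more; none of these numbers says how accurate the harmonic treatment is.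

The gap of this pair moves by 0.2 kcal/mol, which lies within the 0.5 kcal/mol of eight in ten; the order of the two holds, with the 2-chlorophenyl member the lower in electronic energy as in free energy.

How often such an estimate holds was counted on some computed cases of the class; for further cases it may hold less often.

B3LYP-D3(BJ)/def2-SVP puts the electronic barriers too low: on the same geometries ωB97M-V/def2-TZVP gives 40.5 kcal/mol for the 4-methoxyphenyl member and 38.3 kcal/mol for the 2-chlorophenyl member.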